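Which bonds have to be made and broken in `C[C:3](C)=[S+:8][O-:4].Fc1cc(F)cc([C:6]#[CH:2])c1>>C[C:3]1(C)[S:8][O:4][C:6](c2cc(F)cc(F)c2)=[CH:2]1`, and how high is the barrier to doing it?

The step drawn here, read from left to right, is a 1,3-dipolar cycloaddition of a sulfine (a thiocarbonyl oxide) to an alkyne.

The two bonds to be made are C3-C2 and O4-C6. Each joins an atom of one molecule to an atom of the other. As for bonds broken, the drawing shows none lost outright; it shows two multiple bonds that each give up one bond. C3-S8 drops to a single bond, and C2-C6 drops to a double bond.

Now take the molecules in turn. In the sulfine, C3 is the carbon end: it carries two methyl groups and a double bond to S8. S8 carries a formal positive charge and a single bond to O4, and O4 carries a formal negative charge. The chain C3, S8, O4 therefore has C3 and O4 at its two ends, and these are the atoms that take up the new bonds. S8, in the middle, gains no new partner.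

The other molecule is a terminal alkyne. C2 is its end carbon and bears one hydrogen. C6 is its inner carbon and bears a phenyl ring with a fluorine on each of the two positions meta to the alkyne. Neither fluorine stands on a reacting atom. The pairing as drawn links C3 to the hydrogen-bearing C2, and O4 to the aryl-bearing C6.

What is new in the product is a five-membered ring of C3, S8, O4, C6 and C2, closed by the two new bonds. S8 and O4 now carry no formal charge, and C3 is a saturated ring carbon.

Electronic energies in the gas phase, barriers from the separated molecules; both levels on geometries from B3LYP-D3(BJ)/def2-SVP.

Between M06-2X/def2-TZVP and ωB97M-V/def2-TZVP this step's barrier moves by -0.4 kcal/mol: from 23.6 kcal/mol to 23.2 kcal/mol.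

Of its class 511 steps are computed alike: for them that move has a median of -0.5 kcal/mol, and eight of ten lie between -1.1 kcal/mol and +0.2 kcal/mol: this step lies inside that span.

Between M06-2X/def2-TZVP and ωB97M-V/def2-TZVP the class's median move is small, -0.5 kcal/mol: on a next step of this class computed alike it is the allowance that counts: 0.7 kcal/mol around the barrier at M06-2X/def2-TZVP with the median added, as in eight of ten or more of these steps.

Held against this step: the sum, 23.1 kcal/mol, lies 0.1 kcal/mol from the barrier at ωB97M-V/def2-TZVP, 23.2 kcal/mol: inside the allowance.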